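In `C[CH2:1][OH:5].FC(F)(F)[C:8](C1OCCO1)=[O:6]>>C[CH:1]=[O:5].FC(F)(F)[C@H:8](C1OCCO1)[OH:6]`, H1-C8 and H5-O6 have to be made, and H1-C1 and O5-H5 have to be broken. As drawn, from left to right, this step is an uncatalysed transfer of two hydrogens from an alcohol to a carbonyl group.

Which molecule gives up the hydrogens? Ethanol, `C[CH2:1][OH:5]`, does. C1 is the carbon that bears the hydroxyl group: it carries the methyl group, O5, H1 and one further hydrogen, and O5 carries H5. H1 passes from C1 to C8, and H5 passes from O5 to O6.

Which molecule takes them up? The ketone `[O:6]=[C:8](C1OCCO1)C(F)(F)F` does. Its carbonyl carbon C8 is double-bonded to O6. C8 also carries a trifluoromethyl group and a carbon of a five-membered ring, the one that stands between the two ring oxygens.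

What do the two molecules become? C1-O5 rises to a double bond. The product on that side is acetaldehyde, `C[CH:1]=[O:5]`. C8-O6 drops to a single bond. The product on the other side is the alcohol `[OH:6][C@@H:8](C1OCCO1)C(F)(F)F`, in which C8 bears the former H1 and O6 bears the former H5. C8 is drawn there as a stereocentre of one configuration.

Each barrier stands above the separated molecules; no structure was relaxed in a solvent model: each such model acts on the gas-phase geometries as they are; the barriers told here are electronic energies, all at B3LYP-D3(BJ)/def2-SVP. This step's barrier stands at 10.0 kcal/mol in the gas phase and at 11.4 kcal/mol in a conductor-like polarizable continuum model of toluene: the change of medium shifts the barrier by +1.4 kcal/mol. Among the steps counted for the class, 249 in all, this change of medium moves the barrier by +1.4 kcal/mol in the median; +1.0 kcal/mol to +1.7 kcal/mol covers eight of ten steps; this step, itself counted, lies within that span. For a further step that belongs to this class, the barrier in the gas phase plus 1.4 kcal/mol serves as the estimate of the one in the conductor-like model of toluene, in most cases within 0.4 kcal/mol (so far does the span reach from its median); the margin speaks of the shift alone and leaves open whether the continuum model is right. Put to this step, the rule gives 10.0 kcal/mol plus 1.4 kcal/mol, or 11.4 kcal/mol: to the tenth the barrier computed in the conductor-like model of toluene; had nothing been added, 1.4 kcal/mol would lie between the two.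

How often such an estimate holds was counted on some computed cases of the class; for further cases it may hold less often.

This step's gas-phase barrier is better taken from ωB97M-V/def2-TZVP, which on the same geometries gives 20.1 kcal/mol.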